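Read the groups off the drawing of `C[C:9](=[O:3])/[C:6](N)=[C:8](/C)[NH2:2]>>C[C:9]12[O:3][C:6]1(N)[C:8]2(C)[NH2:2]`: on C9 you find a methyl group and the doubly bonded O3, on C6 an amino group, and on C8 a methyl group and the amino group of N2. The steps of one class all share one pattern of changing bonds between the same elements; in this step a carbon-carbon bond forms, a carbon-oxygen bond forms, a carbon-carbon double bond becomes a single bond and a carbon-oxygen double bond becomes a single bond; the members are steps that start from one molecule, taken from a public data set and computed anew. For the class it counts which bonds change and which of them share an atom, nothing else in the molecule; no member has more than 9 non-hydrogen atoms. What kind of molecule do you have on the left? It is an open chain of five carbons with no ring in it. The carbonyl carbon C9 is bonded directly to C6, and C6 is one end of the double bond C6-C8. Which atoms get new partners? You can see that C9 and C8 are both bonded to C6 and not to each other: C9-C8 forms. O3 is bonded to C9 alone, and C6-O3 forms. And what becomes of the double bonds? C6-C8 drops to a single bond, and C9-O3 drops to a single bond. What is new on the right? You now have two three-membered rings, one of three carbons and one holding O3, and they share the carbon-carbon bond that joined C9 to C6 in the reactant. C9 now bears its methyl group and O3, C6 its amino group and O3, and C8 its methyl group and N2. Electronic energies in the gas phase, barriers from the minimum at the reactant end of the path; both levels on geometries from B3LYP-D3(BJ)/def2-SVP. -0.9 kcal/mol: by so much this step's barrier moves from M06-2X/def2-TZVP, 82.2 kcal/mol, to ωB97M-V/def2-TZVP, 81.3 kcal/mol. Over 118 steps of the class, computed alike, that change has a median of -1.8 kcal/mol; its middle eight tenths run from -2.7 kcal/mol to -0.7 kcal/mol: this step lies inside that span. Take the barrier at M06-2X/def2-TZVP of a next step computed alike and add the median of its class; the barrier at ωB97M-V/def2-TZVP should lie within 1.1 kcal/mol of that: eight of ten or more of the counted steps lay inside. Taken as it is, this step's barrier at M06-2X/def2-TZVP misses the one at ωB97M-V/def2-TZVP by 0.9 kcal/mol; the sum with the median, 80.4 kcal/mol, is 0.9 kcal/mol off, within the allowance. This step is one of the 118 steps counted.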